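On seeing the two structures, the forecaster pictured a group transfer through a cyclic array, akin to an ene reaction. As drawn, partner A is `N=[C:9]=[O:3]`, which bears O3 and C9, and partner B is `C[N:7]([CH3:4])[OH:8]`, which bears C4, H4, N7 and O8. The whole change is `C[N:7]([OH:8])[CH3:4].N=[C:9]=[O:3]>>C[N:7]=[CH2:4].N=[C:9]([OH:3])[OH:8]`. Two bonds form, O8-C9 and H4-O3. Two bonds break, C4-H4 and N7-O8. The products are the imine `C=NC` and `N=[C:9]([OH:3])[OH:8]`, in which C9 carries two hydroxyl groups.

The forecaster reasoned that the nitrogen-oxygen bond is weak and that a strong carbon-oxygen bond would replace it. It reasoned that the heterocumulene is reactive, so the barrier should stay below that of a thermal ene reaction of a plain alkene. The forecaster thought the isocyanate oxygen a weak proton acceptor, so the hydrogen transfer should be somewhat demanding. The forecaster expected the bond from carbon to the migrating hydrogen to be clearly stretched at the saddle point. The new bond from that hydrogen to oxygen should then be partly made, and the two were expected to be roughly balanced. From that balance the forecaster concluded that the transition state would be central.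

The calculation locates a saddle point at which the reacting atoms form a ring of six atoms, and the path runs in one stage. The vibration that carries the system over the saddle point appears as a single imaginary frequency of 781i cm-1. Within this mode, H4-O3 makes up 50% of the stretching of the four forming and breaking bonds in the imaginary mode, while C4-H4 makes up 22% of the stretching of the four forming and breaking bonds in the imaginary mode.

The geometry of the hydrogen transfer comes next. In the reactant complex the optimised structure has C4-H4 measuring 1.10 Å at the reactant end of the path. The same bond appears at the saddle point as C4-H4 measuring 1.19 Å at the transition state. On this length, the forecast of 1.32 Å for C4-H4 was 0.13 Å too long, which counts as a hit. The receiving oxygen is then considered. The saddle point shows H4-O3 measuring 1.54 Å, and the finished bond appears as H4-O3 measuring 0.97 Å at the product end of the path. The blind forecast of 1.30 Å for H4-O3 at the transition state was 0.24 Å too short.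

The two bonds at the hydroxyl oxygen complete the ring. The computed geometry has N7-O8 measuring 1.93 Å and O8-C9 measuring 1.58 Å.

How far each bond has come is read from bond orders, and by bond order is meant the Wiberg bond order in the IAO basis, by charge the IAO charge, at B3LYP-D3(BJ)/def2-SVP. For the heavy-atom bonds, O8-C9 has made 61% of its change in bond order at the transition state and N7-O8 has made 54% of its change in bond order. For the bonds to hydrogen, C4-H4 has made 30% of its change in bond order and H4-O3 has made 23% of its change in bond order. Along the reaction coordinate, along the path O8-C9 changes before H4-O3. Over the set, on average the four forming and breaking bonds stand at 42% of their change in bond order at the transition state. Regarding the position of the saddle point, the blind forecast that the transition state would be central holds: this is a central transition state.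

Charge moves between the molecules as well: partner A has taken up 0.30 e of charge at the transition state.

The energies remain, and a convention is needed: unless something else is named, an energy here is an electronic energy at ωB97M-V/def2-TZVP on geometries from B3LYP-D3(BJ)/def2-SVP in the gas phase, and a barrier is counted from the complex of the two partners. Bending and stretching the two molecules into their saddle-point shapes has a cost, and the electronic distortion energy of partner B at B3LYP-D3(BJ)/def2-SVP in the gas phase, 39.8 kcal/mol, is larger than that of partner A, 29.2 kcal/mol. Against this cost stands an electronic interaction energy of -22.6 kcal/mol between the two distorted partners at the transition state at B3LYP-D3(BJ)/def2-SVP in the gas phase. The ends of the path are separated by a -20.0 kcal/mol reaction energy in electronic energy between the minima at the two ends of the path at ωB97M-V/def2-TZVP//B3LYP-D3(BJ)/def2-SVP in the gas phase. The climb from the complex to the saddle point comes out as a barrier in electronic energy above the complex of the two partners at ωB97M-V/def2-TZVP//B3LYP-D3(BJ)/def2-SVP in the gas phase that comes to 62.0 kcal/mol. As to the height of this climb, the blind forecast of 24.0 kcal/mol for the barrier in electronic energy above the complex of the two partners at ωB97M-V/def2-TZVP//B3LYP-D3(BJ)/def2-SVP in the gas phase was 38.0 kcal/mol too low.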